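The forecaster saw the drawn structures, the list of bonds that change, and the level and medium at which the step was to be treated. It saw no energy, no distance and no bond order. The reaction, with labels on the reacting atoms, is `[H]/N=[C:7]([C:9](N)=O)/[C:6](N)=[CH:8]/N>>N=[C:7]=[C:6](N)[CH:8](N)[C:9](N)=O`.

What do the structures say by themselves? In the reactant `[H]/N=[C:7]([C:9](N)=O)/[C:6](N)=[CH:8]/N` the amide carbon C9 is bonded to C7, the carbon of the imine group. C7 is joined to C6, which bears an amino group, and C6 is double-bonded to C8, which bears a hydrogen and another amino group. In the product `N=[C:7]=[C:6](N)[CH:8](N)[C:9](N)=O` the amide carbon sits on C8. The C9-C8 bond forms and the C9-C7 bond breaks. C7-C6 rises to a double bond, and C6-C8 drops to a single bond. The reacting atoms C9, C7, C6 and C8 make a ring of four atoms at the transition state.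

How did the forecast get from there to its guesses? The forecaster reasoned that one carbon gives up one bond and takes up another, so that it should bridge both ends of the chain at the saddle point. It expected both contacts to be stretched beyond an ordinary single bond, with the forming one guessed a little longer than the breaking one. The forecaster judged such a shift to be intrinsically hard. It thought that the amino groups and the carbonyl group could lend the saddle point some polarity, and that this should ease the cost. It also expected the product to lie above the reactant. The forecaster argued that the bridged arrangement should be symmetric enough for a central transition state.

Where does the migrating carbon stand at the saddle point? The optimised structure places the new contact at a C9-C8 distance of 1.72 Å at the transition state, and the forecast of 2.20 Å for C9-C8 came out 0.48 Å too long.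

The old bond comes next. It starts from a C9-C7 distance of 1.53 Å at the reactant end of the path. At the saddle point the calculation finds a C9-C7 distance of 1.70 Å at the transition state; on this length, the forecast of 2.10 Å for C9-C7 came out 0.40 Å too long.

How far have the two bonds come? A word on terms: by bond order is meant the Wiberg bond order in the IAO basis, by charge the IAO charge, at B3LYP-D3(BJ)/def2-SVP. The saddle point carries a C9-C8 bond order of 0.66 at the transition state and a C9-C7 bond order of 0.69. Counted as progress, C9-C8 stands at 72% of its change in bond order, while C9-C7 stands at 26% of its change in bond order. For the pair, the two forming and breaking bonds have made 49% of their change in bond order on average. The blind forecast that the transition state would be central holds: this is a central transition state.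

What moves in the imaginary mode? The saddle point has a single imaginary frequency of 649i cm-1, and of the stretching of the two forming and breaking bonds in the imaginary mode, C9-C8 makes up 50%.

How high is the climb? The convention comes before the numbers: unless something else is named, an energy here is an electronic energy at ωB97M-V/def2-TZVP on geometries from B3LYP-D3(BJ)/def2-SVP in the gas phase, and a barrier is counted from the minimum at the reactant end of the path. The two ends of the path are separated by a 19.0 kcal/mol reaction energy in electronic energy between the minima at the two ends of the path at ωB97M-V/def2-TZVP//B3LYP-D3(BJ)/def2-SVP in the gas phase. For the saddle point, on the geometries optimised at B3LYP-D3(BJ)/def2-SVP, the saddle point's and those of the minima on both sides, the barrier in electronic energy above the minimum at the reactant end of the path in the gas phase comes to 77.8 kcal/mol at B3LYP-D3(BJ)/def2-SVP, 75.3 kcal/mol at M06-2X/def2-TZVP and 73.3 kcal/mol at ωB97M-V/def2-TZVP. Regarding that height, the blind forecast of 40.0 kcal/mol for the barrier in electronic energy above the minimum at the reactant end of the path at ωB97M-V/def2-TZVP//B3LYP-D3(BJ)/def2-SVP in the gas phase came out 33.3 kcal/mol too low.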